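Exam question: what is the barrier of the step `C/[N+:2]([CH2-:8])=[CH:6]/[C:7](C)=O.c1cc([C:4]#[CH:9])ccn1>>C[N:2]1[CH2:8][CH:9]=[C:4](c2ccncc2)[C@@H:6]1[C:7](C)=O`, given that one saddle point can be quoted as several numbers, all of them correct?

Two bonds have to be made, C6-C4 and C8-C9, and the drawing shows no atom leaving. The triple bond C4-C9 is drawn as a double bond in the product, and the double bond N2-C6 as a single bond. C6 carries the carbonyl group and is drawn double-bonded to N2 in the reactant, while C8 is the methylene end on N2. C4 carries the pyridine ring and C9 is the terminal alkyne carbon. The product holds a new five-membered ring with one nitrogen in it. As drawn, from left to right, this step is a 1,3-dipolar cycloaddition of an azomethine ylide to an alkyne. In the transition state the C7 carbonyl group is s-cis to the reacting double bond N2-C6.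

How high does this saddle point stand? Which kind of energy gives that number, and from which starting point is it counted? The level is ωB97M-V/def2-TZVP//B3LYP-D3(BJ)/def2-SVP in the gas phase, the energies are given in electronic energy and a barrier is counted from the separated molecules, unless something else is named. On this convention the saddle point carries a 3.6 kcal/mol barrier in electronic energy above the separated molecules at ωB97M-V/def2-TZVP//B3LYP-D3(BJ)/def2-SVP in the gas phase.

The bare electronic energy is only the beginning of a chain of kinds of energy. Zero-point energy is the next term, and the saddle point then carries a 4.4 kcal/mol barrier in electronic energy with zero-point energy above the separated molecules at ωB97M-V/def2-TZVP//B3LYP-D3(BJ)/def2-SVP in the gas phase. Enthalpy comes next, with a 4.1 kcal/mol barrier in enthalpy above the separated molecules at ωB97M-V/def2-TZVP//B3LYP-D3(BJ)/def2-SVP in the gas phase.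

The free energy of activation is the difference in free energy between the transition state and the starting state, and it is the quantity that enters the rate constant of transition state theory. The harmonic treatment yields a 16.7 kcal/mol barrier in free energy (harmonic, 1 atm) above the separated molecules at ωB97M-V/def2-TZVP//B3LYP-D3(BJ)/def2-SVP in the gas phase. With the low modes after Grimme, the calculation arrives at a 17.7 kcal/mol barrier in free energy (low modes after Grimme, 1 atm) above the separated molecules at ωB97M-V/def2-TZVP//B3LYP-D3(BJ)/def2-SVP in the gas phase.

The standard state is one further choice. The harmonic treatment then comes to a 14.8 kcal/mol barrier in free energy (harmonic, 1 M) above the separated molecules at ωB97M-V/def2-TZVP//B3LYP-D3(BJ)/def2-SVP in the gas phase. The treatment after Grimme comes to a 15.8 kcal/mol barrier in free energy (low modes after Grimme, 1 M) above the separated molecules at ωB97M-V/def2-TZVP//B3LYP-D3(BJ)/def2-SVP in the gas phase.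

From where is the barrier counted? The same saddle point also carries an 11.1 kcal/mol barrier in electronic energy above the complex of the two partners at ωB97M-V/def2-TZVP//B3LYP-D3(BJ)/def2-SVP in the gas phase. In free energy the same zero yields a 12.7 kcal/mol barrier in free energy (harmonic, 1 M) above the complex of the two partners at ωB97M-V/def2-TZVP//B3LYP-D3(BJ)/def2-SVP in the gas phase.

How far apart do the two zeros lie? Counted from the complex of the two partners the barrier in electronic energy at B3LYP-D3(BJ)/def2-SVP in the gas phase is 9.7 kcal/mol higher than counted from the separated molecules. One caution: in a basis of this size each partner borrows the other's basis functions once the two are close, which lowers the complex and the transition state by a few kcal/mol against the separated molecules (basis-set superposition).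

Where does the step lead? The step has a -53.8 kcal/mol reaction energy in electronic energy between the minima at the two ends of the path at B3LYP-D3(BJ)/def2-SVP in the gas phase. The step has a -59.7 kcal/mol reaction energy in electronic energy between the minima at the two ends of the path at ωB97M-V/def2-TZVP//B3LYP-D3(BJ)/def2-SVP in the gas phase.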